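`FC(F)[CH2:5][OH:6].Fc1cccc([C:2](C(F)(F)F)=[O:1])c1`

Read the groups before anything else. C5 carries a difluoromethyl group, the oxygen O6 with its hydrogen H6, and the hydrogen H5. C2 carries a trifluoromethyl group and a meta-fluorinated phenyl ring, and its double bond goes to O1. The step as drawn is `FC(F)[CH2:5][OH:6].Fc1cccc([C:2](C(F)(F)F)=[O:1])c1>>FC(F)[CH:5]=[O:6].Fc1cccc([C@@H:2](C(F)(F)F)[OH:1])c1`.

As drawn, from left to right, this step is an uncatalysed transfer of two hydrogens from an alcohol to a carbonyl group.

What must change? Two bonds form, H5-C2 and H6-O1, and two break, H5-C5 and O6-H6. C5-O6 rises to a double bond and C2-O1 drops to a single bond.

The forecaster reasoned that the charge separation of a stepwise route should be too costly, so one stage should carry the whole transfer. The forecaster argued that the trifluoromethyl group and the fluorinated ring should make C2 accept hydride readily. It reasoned that the difluoromethyl group should make C5 a poor hydride donor. The forecaster thought that these two effects should pull the barrier in opposite directions, and it judged that breaking two bonds to hydrogen in a cyclic arrangement should be demanding in any case. The forecaster reasoned that O1 should become basic only once hydride had begun to arrive at C2, so O6-H6 should change before H6-O1. It concluded that the transition state should be central, since the two ends should lie close in energy.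

Now to the calculation. Energies are given in electronic energy at B3LYP-D3(BJ)/def2-SVP in the gas phase and a barrier is counted from the complex of the two partners, unless something else is named, and by bond order is meant the Wiberg bond order in the IAO basis.

How far does H5 stand from C2, and H6 from O1, at the first point worth checking? At 27% of the stretch of the path in which the bonds change, the electronic energy at B3LYP-D3(BJ)/def2-SVP in the gas phase is 20.1 kcal/mol above the complex of the two partners, with H5-C2 at 1.68 Å (bond order 0.11), H6-O1 at 1.47 Å (0.17), H5-C5 at 1.12 Å (0.81), O6-H6 at 0.99 Å (0.70).

Where does the transition state lie? 47% of the stretch of the path in which the bonds change lies before the transition state. The blind forecast that the transition state would be central holds: early or late is judged here by the bond orders: on average the four forming and breaking bonds have come 52% of their way at the transition state (early under 40%, late over 60%), which makes it central; the place on the way, in per cent of the stretch, is a second measure.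

How high is the barrier itself? The calculation gives a 39.2 kcal/mol barrier above the complex of the two partners, in electronic energy at ωB97M-V/def2-TZVP//B3LYP-D3(BJ)/def2-SVP in the gas phase. Right beside it stands a 32.9 kcal/mol barrier above the complex of the two partners, in electronic energy at B3LYP-D3(BJ)/def2-SVP in the gas phase. The blind forecast of 33.0 kcal/mol for the barrier in electronic energy above the complex of the two partners at B3LYP-D3(BJ)/def2-SVP in the gas phase proved 0.1 kcal/mol too high, which counts as a hit.

How many stages does the path have? The blind forecast that the path would run in one stage holds: the path runs in one stage.

Do the two forming bonds move as one? Along the path H6-O1 and H5-C2 change together.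

And what of O6-H6 set against H6-O1, the two bonds at H6? O6-H6 reaches half of its change at 46% of the stretch of the path in which the bonds change. H6-O1 reaches half of its change at 46% of that stretch. The blind forecast that O6-H6 would change before H6-O1 along the path stays open: the calculation does not settle it.

On the far side of the saddle point, how much bond order is left in H5-C5 and O6-H6? At 73% of the stretch of the path in which the bonds change, the electronic energy at B3LYP-D3(BJ)/def2-SVP in the gas phase is 22.8 kcal/mol above the complex of the two partners, with H5-C2 at 1.12 Å (bond order 0.79), H6-O1 at 0.99 Å (0.73), H5-C5 at 1.66 Å (0.12), O6-H6 at 1.57 Å (0.13).

The point at 73% of that stretch is not the path's end: its energy stands 13.0 kcal/mol above the minimum at the product end of the path. The calculation finds a 9.8 kcal/mol reaction energy between the minima at the two ends of the path, in electronic energy at B3LYP-D3(BJ)/def2-SVP in the gas phase. At this level the two ends lie further apart in energy than the forecaster expected.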